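Groups at the reacting atoms, read straight off the drawing: `O=[S@:2](c1c(F)c(F)c(F)c(F)c1F)[O:5][CH2:4][CH:7]=[CH2:8]>>O=[S@@:2](c1c(F)c(F)c(F)c(F)c1F)([CH2:8][CH:7]=[CH2:4])=[O:5]`. As drawn, from left to right, this step is a [2,3] rearrangement of an allyl sulfinate to an allyl sulfone. On the left, S2 carries three drawn partners: a pentafluorophenyl ring, a doubly bonded oxygen with no label, and the singly bonded O5. In this molecule S2 is drawn with a defined configuration. The fluorinated ring has six carbons, five of them bearing fluorine and the sixth bonded to S2. O5 links S2 to C4, a methylene carbon. C4 is joined to C7, which bears one hydrogen, and C7 is double-bonded to C8, a methylene end. On the right, S2 has four partners: the fluorinated ring, two doubly bonded oxygens, and C8. C8 is a methylene carbon there, joined to C7, and C7 is double-bonded to C4, which has become the methylene end. C8-S2 forms and C4-O5 breaks. C8-C7 drops to a single bond, C7-C4 rises to a double bond, and O5-S2 rises to a double bond, leaving S2 as the only partner of O5. At the saddle point the reacting atoms S2, O5, C4, C7 and C8 form a ring of five atoms. All barriers rest on electronic energies from B3LYP-D3(BJ)/def2-SVP; the geometries are those optimised in the gas phase, and a solvent model enters by single-point energies on them; every barrier is taken from the reactant at its lowest located minimum. This step has a barrier of 37.2 kcal/mol in the gas phase and one of 35.4 kcal/mol in a conductor-like polarizable continuum model of toluene; that makes a shift of -1.8 kcal/mol. With 96 steps of this class counted, this change of medium moves the barrier by -1.7 kcal/mol in the median; -2.4 kcal/mol to -1.4 kcal/mol covers eight of ten steps; this step belongs to those counted and lies within that span. When a further step of the class is taken up, the estimate of the barrier in the conductor-like model of toluene is the value in the gas phase less 1.7 kcal/mol, in most cases within 0.7 kcal/mol (so far does the span reach from its median); what the margin covers is the shift's spread among the counted steps, not a model's error. Taking this step as the case, 37.2 kcal/mol less 1.7 kcal/mol is 35.5 kcal/mol; the calculation in the conductor-like model of toluene gives 35.4 kcal/mol, a distance of 0.1 kcal/mol, inside the margin; with nothing taken off the gap would be 1.8 kcal/mol.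

How often such an estimate holds was counted on some computed cases of the class; for further cases it may hold less often.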